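`COC(OC)[C:4](/[CH:2]=[CH:7]\[CH:6]=[CH2:9])=[O:5]`

A dimethoxymethyl group sits on the carbonyl carbon C4 in `COC(OC)[C:4](/[CH:2]=[CH:7]\[CH:6]=[CH2:9])=[O:5]>>COC(OC)[C:4]1=[CH:2][CH:7]=[CH:6][CH2:9][O:5]1`, and the other reacting end, C9, is a terminal methylene carrying two hydrogens.

As drawn, from left to right, this step is a 6 pi electrocyclic ring closure.

What is the molecule on the left? `[CH2:9]=[CH:6]/[CH:7]=[CH:2]\[C:4](=[O:5])C(OC)OC` is an open-chain ketone. Its carbonyl carbon C4 starts a chain of four further carbons, C2, C7, C6 and C9, with double bonds at C7-C2 and C9-C6. The double bond C7-C2 is drawn cis. O5 is the carbonyl oxygen, bonded to C4 alone.

What is the molecule on the right? `COC(OC)C1=CC=CCO1` is a ring of six atoms, five carbons and one oxygen. The dimethoxymethyl group stands outside this ring as a side chain.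

Which bond is new? C9-O5 forms: the carbonyl oxygen of the left side is bonded to the methylene end on the right side, and C9 is a saturated ring carbon there. No bond breaks outright as drawn.

Which bonds differ in order between the two drawings? C4-O5 drops to a single bond, which leaves O5 an ether oxygen of the ring. C7-C2 drops to a single bond. C9-C6 drops to a single bond. C2-C4 rises to a double bond, and C6-C7 rises to a double bond.

Both reaction energies are differences between the reactant and the product, each at its lowest located minimum, product side less reactant side; in this class one molecule becomes another; energies, geometries and harmonic frequencies alike come from B3LYP-D3(BJ)/def2-SVP, gas phase; free energies are for ideal gases at 298.15 K, each species at 1 atm.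

This step's reaction energy is -0.6 kcal/mol in electronic energy and 2.3 kcal/mol in free energy: a correction of +2.9 kcal/mol.

The entropy term alone comes to +2.0 kcal/mol: as many molecules leave as entered, and what changes is mostly vibration; zero-point energy and thermal enthalpy make up the other +0.9 kcal/mol of the correction.

Taking every class together, over 14,077 computed steps in which one molecule becomes another, none larger than 26 non-hydrogen atoms, the corrections have their median at 0.0 kcal/mol; -1.7 kcal/mol to +2.8 kcal/mol holds four in five; so a step of no known class is estimated by its electronic reaction energy unchanged, with 2.8 kcal/mol as the margin.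

Set apart as this class, 178 counted steps show a median correction of +3.2 kcal/mol, with +2.7 kcal/mol to +3.6 kcal/mol for four in five; this step's own correction lies inside that range.

On a further step of the class the estimate of the reaction energy in free energy is its electronic reaction energy plus 3.2 kcal/mol, give or take 0.5 kcal/mol, that range's farthest reach from its median; the two margins come from how far the corrections scatter; the error of the level itself is in neither.

Here the rule by the count of molecules leaves -0.6 kcal/mol as it stands, and the calculation gives 2.3 kcal/mol: a gap of 2.9 kcal/mol, outside that rule's margin of 2.8 kcal/mol.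

By the class's median, -0.6 kcal/mol plus 3.2 kcal/mol, the estimate for this step is 2.6 kcal/mol: a gap of 0.3 kcal/mol to the computed 2.3 kcal/mol, inside the class's margin of 0.5 kcal/mol; the nearer estimate is the class's.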